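`CC(N)/[C:6](O)=[C:5](\[OH:1])[CH3:4]`

Bonds to track here: C4-C6 and C4-C5, in this step: `CC(N)/[C:6](O)=[C:5](\[OH:1])[CH3:4]>>[H]/[O+:1]=[C-:5]\[C:6](O)(C(C)N)[CH3:4]`. A class here gathers steps in which the same bonds change; in this step a carbon-carbon bond forms, a carbon-carbon bond breaks, a carbon-oxygen single bond becomes a double bond and a carbon-carbon double bond becomes a single bond; its fellow members are steps that start from one molecule, from a public data set, recomputed here. Of a structure only the changing bonds, and which of them have an atom in common, decide on membership; 10 non-hydrogen atoms is the largest member's size.

The reactant is an enediol: the double bond C6-C5 joins two carbons that each carry a hydroxyl group, and the drawing has no formal charges. C5 also bears a methyl group, whose carbon is C4, and its hydroxyl oxygen is O1. C6 also bears an aminoethyl group, joined through the carbon that carries the amino group and a second methyl group. C4-C5 breaks and C4-C6 forms, so the methyl group of C4 stands on C6 in the product. In the same step C6-C5 drops to a single bond and C5-O1 rises to a double bond. At the saddle point three of the four labelled atoms form a ring, and the fourth lies outside it. In the product C6 is a saturated carbon with four substituents: its hydroxyl group, the aminoethyl group, the methyl group of C4, and C5. C5 has two neighbours, C6 and O1, and a formal negative charge, while O1 keeps its hydrogen and has a formal positive charge.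

Both barriers count from the minimum at the reactant end of the path, at B3LYP-D3(BJ)/def2-SVP in the gas phase, with geometries and harmonic frequencies of that level; in this class one molecule passes through the saddle point. The zero-point energy is the vibrational energy left at absolute zero; the saddle point's share less the starting point's is added to the electronic barrier. This step's barrier goes from 74.6 kcal/mol in electronic energy to 72.9 kcal/mol with zero-point energy: by -1.7 kcal/mol. In the 65 steps counted for this class the median correction is -1.9 kcal/mol, four in five from -2.5 kcal/mol to -1.4 kcal/mol; this step's correction lies inside that range. To estimate a further step of this class, take 1.9 kcal/mol off its electronic barrier and expect to be within 0.6 kcal/mol, as for at least four in five counted steps. On this step the rule predicts 72.7 kcal/mol, the calculation finds 72.9 kcal/mol, 0.2 kcal/mol away, inside the margin.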